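On the diene `C/[CH:2]=[CH:5]/[CH:6]=[CH2:1]`, C2 carries a methyl group and C1 is a methylene end. The aldehyde `Fc1cc(F)cc(C[CH:9]=[O:4])c1` has a methylene bound to its carbonyl carbon C9, and that methylene bears a 3,5-difluorophenyl ring. In the aldehyde `CCOC[CH:9]=[O:4]`, the same methylene bears an ethoxy group. The two aldehydes differ in that group alone.

Which bonds change? The 3,5-difluorophenyl member is drawn as `C/[CH:2]=[CH:5]/[CH:6]=[CH2:1].Fc1cc(F)cc(C[CH:9]=[O:4])c1>>C[C@@H:2]1[CH:5]=[CH:6][CH2:1][C@@H:9](Cc2cc(F)cc(F)c2)[O:4]1`, and the ethoxy member as `C/[CH:2]=[CH:5]/[CH:6]=[CH2:1].CCOC[CH:9]=[O:4]>>CCOC[C@@H:9]1[CH2:1][CH:6]=[CH:5][C@@H:2](C)[O:4]1`. C1-C9 forms and C2-O4 forms. C9-O4, C1-C6 and C2-C5 drop to single bonds, and C6-C5 rises to a double bond. Both members take the exo path.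

Where does the change sit? It stands on the methylene bound to C9, and that methylene gains or loses no bond.

What should the change do to the barrier? The forecaster reasoned that the barrier would depend mainly on how electrophilic C9 would be. The forecaster argued that an ether oxygen on that methylene would pull electron density from the carbonyl more strongly than the aryl ring. The pull of the two fluorines would reach C9 weakened, passing through the ring and a further saturated carbon. The forecaster expected the ethoxy member to have the lower barrier. The forecaster expected the gap to stay limited, since both groups would stand one saturated carbon from C9.

Energies are given in electronic energy at ωB97M-V/def2-TZVP//B3LYP-D3(BJ)/def2-SVP in the gas phase and a barrier is counted from the separated molecules, unless something else is named. The blind forecast that the ethoxy member would have the lower barrier does not hold: the barrier in electronic energy above the separated molecules at ωB97M-V/def2-TZVP//B3LYP-D3(BJ)/def2-SVP in the gas phase for the ethoxy member, 22.5 kcal/mol, is higher than that for the 3,5-difluorophenyl member, 20.6 kcal/mol. On the size of the gap, the blind forecast of 1.5 kcal/mol for the gap by which the ethoxy member would lie below the other, both barriers taken in electronic energy above the separated molecules at ωB97M-V/def2-TZVP//B3LYP-D3(BJ)/def2-SVP in the gas phase, came out 3.4 kcal/mol too large.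

What does the change of group do to the barrier? In the calculation, the barrier in electronic energy above the separated molecules at ωB97M-V/def2-TZVP//B3LYP-D3(BJ)/def2-SVP in the gas phase of the ethoxy member lies 1.9 kcal/mol above that of the 3,5-difluorophenyl member.

What do the two transition states look like? The bond to ask about next is C1-C9, at the carbon bound to the changed methylene, and then C2-O4. By bond order is meant the Wiberg bond order in the IAO basis, at B3LYP-D3(BJ)/def2-SVP. For these two bonds, the two members are about the same in the C1-C9 distance, the C2-O4 distance, the share of its change in bond order that C1-C9 has made and the share of its change in bond order that C2-O4 has made, all at the transition state. As for the position along the path, the transition state is central in both members.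

Where does the step end? In the calculation, the reaction energy in electronic energy between the separate, relaxed molecules of the two sides at ωB97M-V/def2-TZVP//B3LYP-D3(BJ)/def2-SVP in the gas phase for the 3,5-difluorophenyl member, -29.8 kcal/mol, is lower than that for the ethoxy member, -27.3 kcal/mol.

What do the energies at the level of the geometries give? Here the barrier in electronic energy above the separated molecules at B3LYP-D3(BJ)/def2-SVP in the gas phase for the 3,5-difluorophenyl member, 15.1 kcal/mol, and that for the ethoxy member, 15.7 kcal/mol, are about the same.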